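In `C/[C:4](O)=[C:7](\N)[CH:9]=[O:1]>>C[C:4]1(O)[O:1][CH:9]=[C:7]1N`, a methyl group and a hydroxyl group sit on C4, an amino group sits on the neighbouring C7, and C9, bonded to C7, carries one hydrogen and a double bond to O1. The steps of one class all share one pattern of changing bonds between the same elements; in this step a carbon-oxygen bond forms, a carbon-carbon single bond becomes a double bond, a carbon-carbon double bond becomes a single bond and a carbon-oxygen double bond becomes a single bond; the members are steps that start from one molecule, taken from a public data set and computed anew. In the steps of one class the same bonds change and the same ones share an atom; the members have at most 8 non-hydrogen atoms. The reactant is an open chain: the double bond between C4 and C7 makes it both an enol and an enamine, and the aldehyde group on C7 supplies a second double bond, so O1, C9, C7 and C4 stand in a row with a double bond at each end and a single bond in the middle. The two ends of that row, O1 and C4, become bonded: C4-O1 is the new bond. C4-C7 drops to a single bond, C7-C9 rises to a double bond, and C9-O1 drops to a single bond. At the saddle point the reacting atoms form a ring of four atoms. The product `C[C:4]1(O)[O:1][CH:9]=[C:7]1N` is new in its four-membered ring of one oxygen and three carbons: C4 is now a saturated ring carbon bearing the methyl and hydroxyl groups, O1 is a ring ether oxygen, and the amino group stands on a ring double bond. The two barriers told here count from the minimum at the reactant end of the path; in this class one molecule passes through the saddle point; all at B3LYP-D3(BJ)/def2-SVP in the gas phase, the geometries and harmonic frequencies too. The energy that vibrations keep at absolute zero, the zero-point energy, differs between starting point and saddle point: that difference is added to the electronic barrier. For this step the calculation gives 55.3 kcal/mol in electronic energy and 54.2 kcal/mol with zero-point energy: its correction is -1.1 kcal/mol. Among 108 steps of this class the correction runs from -1.6 kcal/mol to -0.3 kcal/mol in four cases of five, with -0.9 kcal/mol as its median; the step told here lies inside that range. For a further step of the class: its electronic barrier less 0.9 kcal/mol, margin 0.7 kcal/mol: enough in at least four of five counted steps. Checked on this step itself: 54.4 kcal/mol from the rule, 54.2 kcal/mol from the calculation, a distance of 0.2 kcal/mol, inside the margin.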